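The ring of atoms in which the bonds change can be read from the reaction as drawn, `CC(=O)[CH:2]=[N+:3]=[N-:7].C[N:5]=[CH2:6]>>CC(=O)[C@H:2]1[N:3]=[N:7][N:5](C)[CH2:6]1`. The step drawn here, read from left to right, is a 1,3-dipolar cycloaddition of a diazo compound to an imine. The diazo compound `CC(=O)[CH:2]=[N+:3]=[N-:7]` brings three of the reacting atoms, C2, N3 and N7, joined in a chain, and the imine `[CH2:6]=[N:5]C` brings the other two, N5 and C6. At the saddle point these reacting atoms form a ring of five atoms.

In the diazo compound, C2 carries one hydrogen and an acetyl group, so the carbonyl carbon of that group is the direct neighbour of a reacting atom. N3 bears the formal positive charge and N7 the formal negative charge. C2-N3 and N3-N7 are both drawn as double bonds, and N7 stands at the end of the chain with no substituent. In the imine, C6 is a methylene end with two hydrogens and no other group, N5 carries a methyl group, and C6-N5 is drawn as a double bond.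

Two bonds form in this step. C2-C6 joins the acetyl-bearing carbon of the diazo compound to the methylene end of the imine, and N7-N5 joins the terminal nitrogen of the chain to the imine nitrogen. C2-N3 drops to a single bond, and C6-N5 drops to a single bond. N3-N7 is drawn as a double bond on both sides of the arrow, while the formal charges on N3 and N7 are absent from the product as drawn.

The product `CC(=O)[C@H:2]1[N:3]=[N:7][N:5](C)[CH2:6]1` is a neutral ring of five members, with three nitrogens in a row and two carbons. Read round the ring, the atoms run C2, N3, N7, N5, C6 and back to C2. The one double bond of the ring is N3-N7. The acetyl group stays on C2, which also keeps its hydrogen and is drawn as a stereocentre. The methyl group stays on N5, and C6 is now a ring methylene between N5 and C2. The carbonyl group of the acetyl substituent is drawn unchanged.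

At B3LYP-D3(BJ)/def2-SVP in the gas phase: electronic energies, counted from the complex of the two partners; a bond's progress is the share made of its change in Wiberg bond order between the path's two ends. 26.5 kcal/mol up to the saddle point, -16.5 kcal/mol from end to end of the path. At the saddle point C2-C6 measures 2.07 Å (bond order 0.47) and N7-N5 measures 2.07 Å (bond order 0.39). At the saddle point the two forming bonds have come 39% of their way on the mean; its class, 53 steps computed alike, has a median of 37%, with eight of ten from 33% to 41%: this step lies inside that span. Of these steps the half with a reaction energy of -14.6 kcal/mol or under has its saddle points at a median of 34%, the other half at 40%: in this class the bonds have come less far at the saddle points of the more downhill steps; this step is of the more downhill half. Taken class by class, 154 classes computed alike: the classes' saddle points lie at a median of 26% in the third with the most downhill median reaction energies (-108.0 kcal/mol to -35.0 kcal/mol), 39% in the middle third, 51% in the third at the uphill end (-10.0 kcal/mol to +38.3 kcal/mol); this step's class, at -14.6 kcal/mol, belongs to the middle third; for related steps textbooks know this direction, the more downhill the earlier the saddle point, as the Hammond postulate. In 60 of every 100 steps of this step's class the bond that stands in C2-C6's place is further along at the saddle point than the one in N7-N5's, in 0 the other way round; in 40 the two are level or no call can be made; for this step no call can be made. Eight of ten or more of the steps of this step's class keep within 4 points of its median; allow for as much on a next step of the class; less far the more downhill that next step is.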